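Question: for the fragmentation `N#[N+][C:5]([C:4]#[N:2])=[CH:8][O-:6]>>[O+:6]#[C-:8].N#[N+][C:5]#[C:4][NH-:2]`, which bonds change, and what does the barrier come to at each of the levels applied to the same optimised geometries?

Answer. The bond N2-H8 forms. The bonds C8-H8 and C5-C8 break. In the reactant `N#[N+][C:5]([C:4]#[N:2])=[CH:8][O-:6]`, C5 carries three groups: the diazonium group, the cyano group made of C4 and N2, and the carbon C8, which holds H8 and the negatively charged O6. Once C8 has given up both H8 and C5, it keeps O6 alone and leaves as `[O+:6]#[C-:8]`, drawn with a triple bond between the two atoms. The hydrogen ends on the nitrogen of the former cyano group, and the other fragment is `N#[N+][C:5]#[C:4][NH-:2]`. In that drawing N2-C4 drops to a single bond, and C4-C5 is drawn triple where the reactant has it single. At the saddle point five of the six named atoms form a ring, and one bond that changes lies outside it. Read from the drawings, H8 passes from C8 to N2 across the chain of C5 and C4, and O6 is the labelled atom left over.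

Two things are open. How high is the saddle point above the reactant minimum? By how much does that number differ among the levels used? A convention comes ahead of any energy: the level is B3LYP-D3(BJ)/def2-SVP in the gas phase and the energies are given in electronic energy, unless something else is named; a barrier is counted from the minimum at the reactant end of the path.

The geometry's own level opens the list, and the single points come behind it: on the geometries optimised at B3LYP-D3(BJ)/def2-SVP, the saddle point's and those of the minima on both sides, the barrier in electronic energy above the minimum at the reactant end of the path in the gas phase comes to 62.3 kcal/mol at B3LYP-D3(BJ)/def2-SVP, 62.2 kcal/mol at B3LYP/def2-SVP, 65.5 kcal/mol at M06-2X/def2-TZVP and 66.9 kcal/mol at ωB97M-V/def2-TZVP.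

The shifts are taken in that order of names. With the same basis set, set against B3LYP-D3(BJ)/def2-SVP, B3LYP/def2-SVP//B3LYP-D3(BJ)/def2-SVP moves the barrier, counted from the minimum at the reactant end of the path, by 0.0 kcal/mol, which counts as about the same, both in electronic energy in the gas phase. For the next name in the list, set against B3LYP-D3(BJ)/def2-SVP, M06-2X/def2-TZVP//B3LYP-D3(BJ)/def2-SVP raises the barrier, counted from the minimum at the reactant end of the path, by 3.2 kcal/mol, both in electronic energy in the gas phase. For the remaining one, set against B3LYP-D3(BJ)/def2-SVP, ωB97M-V/def2-TZVP//B3LYP-D3(BJ)/def2-SVP raises the barrier, counted from the minimum at the reactant end of the path, by 4.6 kcal/mol, both in electronic energy in the gas phase.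

What separates the minima at the two ends of the path? At the geometry's own level the step has a 28.6 kcal/mol reaction energy in electronic energy between the minima at the two ends of the path at B3LYP-D3(BJ)/def2-SVP in the gas phase. The single points yield in turn a 26.6 kcal/mol reaction energy in electronic energy between the minima at the two ends of the path at B3LYP/def2-SVP//B3LYP-D3(BJ)/def2-SVP in the gas phase, a 29.1 kcal/mol reaction energy in electronic energy between the minima at the two ends of the path at M06-2X/def2-TZVP//B3LYP-D3(BJ)/def2-SVP in the gas phase and a 30.4 kcal/mol reaction energy in electronic energy between the minima at the two ends of the path at ωB97M-V/def2-TZVP//B3LYP-D3(BJ)/def2-SVP in the gas phase.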